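The case is the addition of `C[N-][N+]#CC(F)(F)F` to `C/C=C/C=O`, giving `C[C@@H]1C(C(F)(F)F)=NN(C)[C@H]1C=O`; with labels on the reacting atoms it is written `C[N-:7][N+:1]#[C:8]C(F)(F)F.C/[CH:4]=[CH:2]/C=O>>C[N:7]1[N:1]=[C:8](C(F)(F)F)[C@@H:4](C)[C@@H:2]1C=O`. What can be read off the drawings comes first. In the three-atom partner the chain runs N7, N1, C8. N7 carries a methyl group and the formal negative charge, N1 carries the formal positive charge, and C8, drawn with a triple bond to N1, bears the trifluoromethyl group. In the alkene partner C4 carries a methyl group and C2 carries the aldehyde group, the two substituents being drawn trans across the double bond.

The product is a five-membered ring. In it the carbon with the trifluoromethyl group is joined to the carbon with the methyl group, and the methylated nitrogen is joined to the carbon with the aldehyde group. Two bonds form: C8-C4 is a new bond, and N7-C2 is a new bond. C4-C2 drops to a single bond, and N1-C8 drops from a triple to a double bond. Both substituted ring carbons become stereocentres, and at the transition state in the calculation the aldehyde carbonyl group is s-trans to the reacting C4-C2 double bond.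

Several things remain open at this stage. Where along the path does the transition state lie? Do the changes take place in one stage or in several? How long are the two new bonds at chosen points of the path, and what does the energy amount to there? How high is the barrier?

Two conventions are needed for what comes next. On bonding, the bond orders are of Wiberg's kind, in the IAO basis. On energies, barriers are counted from the complex of the two partners; unless something else is named they are given in electronic energy, in the gas phase, at B3LYP-D3(BJ)/def2-SVP.

The position of the saddle point is taken up at the outset: the transition state lies at 29% of the stretch of the path in which the bonds change. In terms of bonding, judged by how far the bond changes have come, the transition state is early. The climb itself comes out as a 7.3 kcal/mol barrier in electronic energy above the complex of the two partners at B3LYP-D3(BJ)/def2-SVP in the gas phase. A single-point treatment on the same geometries yields a 10.4 kcal/mol barrier in electronic energy above the complex of the two partners at ωB97M-V/def2-TZVP//B3LYP-D3(BJ)/def2-SVP in the gas phase.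

Beyond the saddle point the matter of interest is the pair of contacts between the two partners, carbon to carbon on one side and nitrogen to carbon on the other. In the middle region of the path, at 49% of the stretch of the path in which the bonds change the electronic energy at B3LYP-D3(BJ)/def2-SVP in the gas phase is 2.5 kcal/mol above the complex of the two partners, with C8-C4 at 2.01 Å (bond order 0.57), N7-C2 at 2.30 Å (0.35).

For each of the two new bonds the calculation also marks the place where its change reaches the midpoint. For the carbon-carbon contact, C8-C4 is half changed at 44% of the stretch of the path in which the bonds change. For the nitrogen-carbon contact, N7-C2 is half changed at 61% of that stretch. As to the overall form of the process, along the path the bonds change in one stage.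

What remains is the product end, where the ring atoms are to be inspected once more, with attention to the lengths of the two ring-closing bonds and to the energy relative to the starting complex. Close to the end of the path, at 98% of the stretch of the path in which the bonds change the electronic energy at B3LYP-D3(BJ)/def2-SVP in the gas phase is 44.1 kcal/mol below the complex of the two partners, with C8-C4 at 1.57 Å (bond order 0.96), N7-C2 at 1.63 Å (0.87).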